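Methyl member: `CC1(C)C[C@@H:3]2[CH:8]=[N:6][C@H:4]1[N:1]=[N:5]2>>CC1(C)C[CH:3]=[CH:8][N:6]=[CH:4]1.[N:5]#[N:1]`. Methylthio member: `CS[C@]1(C)C[C@@H:3]2[CH:8]=[N:6][C@H:4]1[N:1]=[N:5]2>>CS[C@]1(C)C[CH:3]=[CH:8][N:6]=[CH:4]1.[N:5]#[N:1]`.

The two reactions shown share their class: either one, taken from left to right as drawn, is a retro-Diels-Alder loss of dinitrogen from the bridged adduct of an azine and an alkene or allene.

One group is all that separates the two: the ring carbon that carries two methyl groups in the methyl member carries one methyl group and one methylthio group in the methylthio member. On the left-hand side of each reaction stands a single bridged bicycle. C3 and C4 are its bridgeheads, and three two-atom bridges link them: N5 and N1, C8 and N6, and a methylene carbon with the substituted carbon. On the right-hand side stand two molecules: a six-membered ring with N6 as its one nitrogen, and dinitrogen, made up of N5 and N1. Two bonds are gone: C3-N5 and N1-C4. C3-C8 rises to a double bond, and so does C4-N6, while N6-C8 drops to a single bond. N5-N1, a double bond on the left-hand side, is a triple bond on the right-hand side. The substituted carbon is bonded directly to C4 on both sides, which places the changed group next to an atom whose bonds change. From C3 the group is further off, with the methylene carbon in between.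

The four numbers rest on the structures optimised at B3LYP-D3(BJ)/def2-SVP; the reaction energies compared are electronic ones, for the gas phase; both reaction energies are defined alike: the difference between the separate, relaxed molecules of the two sides, with the left-hand side subtracted; lower means further towards the negative; at 1.0 kcal/mol or less apart, two reaction energies are too close to call.

Taken at B3LYP-D3(BJ)/def2-SVP, the reaction energy is -30.3 kcal/mol in the methyl member's case and -33.6 kcal/mol in the methylthio member's; the two differ by 3.3 kcal/mol, with the methylthio member the lower.

At ωB97M-V/def2-TZVP the methyl member shows a reaction energy of -33.8 kcal/mol, the methylthio member one of -36.2 kcal/mol, so that the methylthio member lies 2.4 kcal/mol lower.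

The methylthio member's reaction energy less the methyl member's equals the energy of an exchange on paper, in which the methylthio member's reaction runs forwards and the methyl member's backwards.

Between B3LYP-D3(BJ)/def2-SVP and ωB97M-V/def2-TZVP the shifts in reaction energy are -3.5 kcal/mol for the methyl member, -2.6 kcal/mol for the methylthio member; the difference reads -3.3 kcal/mol at B3LYP-D3(BJ)/def2-SVP and -2.4 kcal/mol at ωB97M-V/def2-TZVP and so changes by 0.9 kcal/mol.

For 416 counted pairs from 385 reactions of the class, signs aside, the median is 3.1 kcal/mol for a reaction energy's shift and 0.2 kcal/mol for a difference's change, and 0.5 kcal/mol bounds the change in eight pairs out of ten; of 191 pairs with a lower member at B3LYP-D3(BJ)/def2-SVP, that member is still the lower at ωB97M-V/def2-TZVP in 168, the other one in none, and the call is too close in 23; this pair was itself counted for the class.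

For one more pair from the class, the difference at B3LYP-D3(BJ)/def2-SVP is kept as the estimate at ωB97M-V/def2-TZVP, with 0.5 kcal/mol either way covering eight cases out of ten; in 168 of the 191 ranked pairs the lower member stays the same; single reaction energies are shifted at least twice as much, 3.1 kcal/mol against 0.2 kcal/mol in the median; whether either level is right in itself, these counts do not say.

The rule, applied to this pair, misses by 0.9 kcal/mol, outside the 0.5 kcal/mol allowed; and the methylthio member keeps the lower reaction energy from B3LYP-D3(BJ)/def2-SVP to ωB97M-V/def2-TZVP.

How often such an estimate holds was counted on some computed cases of the class; for further cases it may hold less often.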